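`C[C:10]1=[CH:6][CH2:4][S:2](=O)(=O)[CH2:7][CH:3]=[C:1]1C#N`

How far have C4-S2 and C7-S2 come apart at the transition state of the step below, and what does that step cost?

The step as drawn is `C[C:10]1=[CH:6][CH2:4][S:2](=O)(=O)[CH2:7][CH:3]=[C:1]1C#N>>C/[C:10]([CH:6]=[CH2:4])=[C:1](\C#N)[CH:3]=[CH2:7].O=[S:2]=O`. The step drawn here, read from left to right, is a cheletropic loss of sulfur dioxide from a 2,7-dihydrothiepine 1,1-dioxide to a hexa-1,3,5-triene whose middle double bond is cis along the chain. In the triene that forms, the chain runs cis through the middle double bond, so the two other groups on that bond, one of them a methyl group, stand cis to each other; whether the bond is labelled E or Z depends only on the priority ranks of its groups.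

Start with the drawn ring, which has seven atoms: S2, C4, C6, C10, C1, C3 and C7. Sulfur carries two oxygens and sits between the two methylene carbons, C4 and C7. Two bonds must break, C4-S2 and C7-S2. In the carbon chain, C4-C6, C10-C1 and C3-C7 rise to double bonds, while C6-C10 and C1-C3 drop to single bonds. The methyl group stands on C10 and the cyano group on C1. The route from sulfur to the methyl group therefore runs through C4 and C6, and the route from sulfur to the cyano group runs through C7 and C3. The two sides of the ring differ, which opens a question: how long is each carbon-sulfur bond at the saddle point?

The optimised ring has C4-S2 measuring 1.85 Å at the reactant end of the path, beside C7-S2 measuring 1.85 Å. Now the saddle point. C4-S2 at the transition state, 2.45 Å, is longer than C7-S2, 2.33 Å.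

How far has each bond travelled? Here, by bond order is meant the Wiberg bond order in the IAO basis, by charge the IAO charge, at B3LYP-D3(BJ)/def2-SVP. The saddle point carries a bond order of 0.23 for C4-S2 at the transition state and a bond order of 0.28 for C7-S2. In terms of progress, C4-S2 has covered 69% of the way to its product bond order, and C7-S2 has covered 62% of the way to its product bond order. The calculation assigns this structure a synchronicity of 0.95 at the transition state.

What has the carbon chain done by this point? It has a bond order of 1.55 for C4-C6 at the transition state, a bond order of 1.51 for C3-C7 and a bond order of 1.38 for C10-C1.

Does charge move onto sulfur as its two bonds stretch? Sulfur has 1.91 e on S2 at the reactant end of the path, against 1.48 e on S2 at the transition state.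

Where between reactant and product does this structure lie? The transition state is late, and along the path the bonds change in one stage.

How high is the climb to it? Unless something else is named, an energy here is an electronic energy at ωB97M-V/def2-TZVP on geometries from B3LYP-D3(BJ)/def2-SVP in the gas phase, and a barrier is counted from the reactant at its lowest located minimum. In the calculation, the barrier in electronic energy above the reactant at its lowest located minimum in the gas phase, always with the saddle point and the minima on both sides as optimised at B3LYP-D3(BJ)/def2-SVP, comes to 21.3 kcal/mol at B3LYP-D3(BJ)/def2-SVP, 32.9 kcal/mol at M06-2X/6-31G(d), 34.8 kcal/mol at M06-2X/def2-TZVP, 32.3 kcal/mol at ωB97X-D/6-311+G(d,p) and 37.7 kcal/mol at ωB97M-V/def2-TZVP.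

Does a continuum around the molecule alter the picture? Going from the gas phase to the SMD (solvation model based on density) continuum model of acetonitrile at B3LYP-D3(BJ)/def2-SVP, in electronic energy, raises the barrier, counted from the reactant at its lowest located minimum, by 1.1 kcal/mol.

And where does the step end? The loss of sulfur dioxide comes out with a reaction energy of 18.4 kcal/mol at ωB97M-V/def2-TZVP//B3LYP-D3(BJ)/def2-SVP in the gas phase, in electronic energy, between the separate, relaxed molecules of the two sides.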